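At the reactant end of the path stand two molecules, the azide `CSc1ccc(N=[N+]=[N-])cc1` and the alkyne `C#CC`. Written with labels on the reacting atoms, the step is `CSc1ccc([N:3]=[N+:1]=[N-:2])cc1.C[C:5]#[CH:4]>>CSc1ccc(-[n:3]2[n:1][n:2][cH:4][c:5]2C)cc1`. The step drawn here, read from left to right, is a 1,3-dipolar cycloaddition of an azide to an alkyne.

In the azide, the three nitrogen atoms form an unbranched chain. N3 is bonded to the benzene ring, N1 stands in the middle and carries the formal positive charge, and N2 is the terminal atom with the formal negative charge. N3-N1 and N1-N2 are both drawn as double bonds. The benzene ring also bears a methylthio group, on the carbon across the ring from N3. In the alkyne, C4 carries the hydrogen atom, C5 carries the methyl group, and C5-C4 is drawn as a triple bond.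

The drawing of the product joins N3 to C5 and N2 to C4. N3-C5 and N2-C4 are the two new bonds, and they close a ring of five atoms: N3, N1, N2, C4 and C5. In this ring, C5 keeps the methyl group, C4 keeps its hydrogen atom and N3 keeps the benzene ring. The methylthio group stands outside the new ring.

The structures leave open the energy of the path and the position of its transition state. What follows is electronic energy at B3LYP-D3(BJ)/def2-SVP in the gas phase, with each barrier counted from the complex of the two partners, wherever nothing else is named. By bond order is meant the Wiberg bond order in the IAO basis, by charge the IAO charge. The path runs in one stage.

Where does the transition state lie? The transition state lies at 29% of the stretch of the path in which the bonds change. How do N3-C5 and N2-C4 stand at that point? 29% into the stretch of the path in which the bonds change, the electronic energy at B3LYP-D3(BJ)/def2-SVP in the gas phase stands at 20.5 kcal/mol above the complex of the two partners; N3-C5 is 2.28 Å long (bond order 0.24), N2-C4 is 2.09 Å long (0.34).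

How high is the barrier of this step? The calculation puts it at a 20.5 kcal/mol barrier above the complex of the two partners, in electronic energy at B3LYP-D3(BJ)/def2-SVP in the gas phase. Beside it stands a 25.3 kcal/mol barrier above the complex of the two partners, in electronic energy at ωB97M-V/def2-TZVP//B3LYP-D3(BJ)/def2-SVP in the gas phase.

How far have the two forming bonds come at the transition state? The two forming bonds have made 22% of their change in bond order at the transition state, on average: by that measure (under 40% early, over 60% late) it is early; where it lies on the way, in per cent of the stretch, is another measure.

How do N3-C5 and N2-C4 stand at a point beyond the transition state? 77% into the stretch of the path in which the bonds change, the electronic energy at B3LYP-D3(BJ)/def2-SVP in the gas phase stands at 23.3 kcal/mol below the complex of the two partners; N3-C5 is 1.77 Å long (bond order 0.87), N2-C4 is 1.48 Å long (1.11). The point at 77% of that stretch is not the path's end: its energy stands 40.5 kcal/mol above the minimum at the product end of the path. For the step as drawn, the computed result is a -63.8 kcal/mol reaction energy between the minima at the two ends of the path, in electronic energy at B3LYP-D3(BJ)/def2-SVP in the gas phase.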